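The groups on the reacting atoms can be read straight off the drawing, with an isopropyl group on one end of the azide, and a methyl group and a bromine on the two carbons of the alkyne: `CC(C)[N:9]=[N+:4]=[N-:3].C[C:2]#[C:7]Br>>CC(C)[n:9]1[n:4][n:3][c:2](C)[c:7]1Br`. The step drawn here, read from left to right, is a 1,3-dipolar cycloaddition of an azide to an alkyne. In the azide, three nitrogens stand in a chain, N9, N4, N3. N9 carries the isopropyl group, joined through a carbon that holds two methyl groups and one hydrogen. N4, in the middle of the chain, has a formal plus charge, and N3, at the open end, has a formal minus charge; neither of them bears a group. The alkyne is a short chain too, with the triple bond C7-C2 at its centre. C2 carries the methyl group and C7 carries the bromine, and neither of these two carbons has a hydrogen. Two bonds form, each between an end nitrogen of the azide and a carbon of the alkyne. N9-C7 forms, joining the nitrogen that holds the isopropyl group to the carbon that holds the bromine. N3-C2 forms, joining the bare end of the azide to the carbon that holds the methyl group. No bond breaks, and no fragment leaves. What is new in the product is a ring of five atoms, N9, N4, N3, C2 and C7, with no formal charge on any nitrogen; N9 keeps its isopropyl group, C7 its bromine and C2 its methyl group. Geometries from B3LYP-D3(BJ)/def2-SVP; on them electronic energies in the gas phase, barriers from the separated molecules. 22.8 kcal/mol at M06-2X/def2-TZVP, 20.0 kcal/mol at ωB97M-V/def2-TZVP: this step's barrier moves by -2.8 kcal/mol between the two. Eight of ten of the 125 steps of its class computed alike show a move between -3.2 kcal/mol and -2.3 kcal/mol, with a median of -2.7 kcal/mol: this step lies inside that span. In eight of ten or more of these steps the class's median, added to the barrier at M06-2X/def2-TZVP, gave the barrier at ωB97M-V/def2-TZVP to within 0.5 kcal/mol: on a next step of the class computed alike allow for that much. Tried on this step: 20.1 kcal/mol expected, 20.0 kcal/mol found at ωB97M-V/def2-TZVP: off by 0.1 kcal/mol, inside the allowance.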